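Let us put the whole step on the board: `c1ccc([C:5]#[N+:6][S-:4])cc1.C/[CH:3]=[CH:8]\CC#N>>C[C@@H:3]1[C:5](c2ccccc2)=[N:6][S:4][C@@H:8]1CC#N`. On the left we have a phenyl ring on C5, a triple bond from C5 to N6, and S4 at the far end, with a formal plus charge on N6 and a formal minus charge on S4. The partner is an alkene whose C3 carries a methyl group and whose C8 carries a cyanomethyl group. We see that C5-C3 forms and that S4-C8 forms. C3-C8 drops to a single bond. The product is drawn with a five-membered ring. In it the phenyl ring stays on C5, and C5 has a double bond to N6.

As drawn, from left to right, this step is a 1,3-dipolar cycloaddition of a nitrile sulfide to an alkene.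

What height should we write beside this arrow? The forecaster reasoned that a cyano group one carbon removed from the alkene would withdraw only mildly. It judged that this alkene was no activated partner. The forecaster expected the methyl group and the second substituent to raise the barrier somewhat. As for the overall energy, the forecaster reasoned that the weak nitrogen-sulfur linkage would make the step run downhill. It thought that the two new bonds and the conjugated imine would repay the lost pi bonds.

Now we need a convention. Unless something else is named, barriers are counted from the separated molecules and given in electronic energy, in the gas phase, at ωB97M-V/def2-TZVP//B3LYP-D3(BJ)/def2-SVP.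

For the height of the saddle point, the calculation gives a barrier of 9.7 kcal/mol in electronic energy above the separated molecules at ωB97M-V/def2-TZVP//B3LYP-D3(BJ)/def2-SVP in the gas phase. The blind forecast of 16.0 kcal/mol for the barrier in electronic energy above the separated molecules at ωB97M-V/def2-TZVP//B3LYP-D3(BJ)/def2-SVP in the gas phase proved 6.3 kcal/mol too high.

We can also begin the count at the minimum where the two partners already lie together. That start gives a barrier of 16.3 kcal/mol in electronic energy above the complex of the two partners at ωB97M-V/def2-TZVP//B3LYP-D3(BJ)/def2-SVP in the gas phase. Let us look at the gap between the two zeros on the level of the geometries. Counted from the complex of the two partners the barrier in electronic energy at B3LYP-D3(BJ)/def2-SVP in the gas phase is 8.2 kcal/mol higher than counted from the separated molecules. The depth of the complex is no sharp number here: in a double-zeta basis close partners borrow each other's basis functions, and that lowers both the complex and the transition state by a few kcal/mol against the separated molecules.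

Next we keep the structures and change the method. One set of structures, the saddle point and the minima on both sides as optimised at B3LYP-D3(BJ)/def2-SVP, gives a barrier in electronic energy above the separated molecules in the gas phase of 5.3 kcal/mol at B3LYP-D3(BJ)/def2-SVP, 8.1 kcal/mol at B3LYP-D3(BJ)/def2-TZVP, 10.7 kcal/mol at ωB97X-D/6-311+G(d,p) and 9.7 kcal/mol at ωB97M-V/def2-TZVP. Let us walk through that series from its first entry. Going from B3LYP-D3(BJ)/def2-SVP to B3LYP-D3(BJ)/def2-TZVP//B3LYP-D3(BJ)/def2-SVP, in electronic energy in the gas phase, raises the barrier, counted from the separated molecules, by 2.8 kcal/mol. On the next line of the board, going from B3LYP-D3(BJ)/def2-SVP to ωB97X-D/6-311+G(d,p)//B3LYP-D3(BJ)/def2-SVP, in electronic energy in the gas phase, raises the barrier, counted from the separated molecules, by 5.4 kcal/mol.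

Where does the step lead? We note a reaction energy that comes to -35.4 kcal/mol in electronic energy between the minima at the two ends of the path at B3LYP-D3(BJ)/def2-SVP in the gas phase. We write down a reaction energy that comes to -45.1 kcal/mol in electronic energy between the minima at the two ends of the path at ωB97M-V/def2-TZVP//B3LYP-D3(BJ)/def2-SVP in the gas phase. The calculation adds a reaction energy that comes to -51.7 kcal/mol in electronic energy between the separate, relaxed molecules of the two sides at ωB97M-V/def2-TZVP//B3LYP-D3(BJ)/def2-SVP in the gas phase. The blind forecast of -38.0 kcal/mol for the reaction energy in electronic energy between the separate, relaxed molecules of the two sides at ωB97M-V/def2-TZVP//B3LYP-D3(BJ)/def2-SVP in the gas phase proved 13.7 kcal/mol too high.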